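Bonds to make and break in `[CH2:5]=[O+:3][O-:6].CC(=O)O[CH:9]=[C:2](C)C>>CC(=O)O[C@H:9]1[O:6][O:3][CH2:5][C:2]1(C)C`: C5-C2 and O6-C9 are the two that form. Nothing breaks outright. C5-O3 drops to a single bond, and C2-C9 drops to a single bond. Two molecules go in, `C=[O+][O-]` and `CC(=O)OC=C(C)C`, and one comes out, `CC(=O)O[C@H]1OOCC1(C)C`. As drawn, from left to right, this step is a 1,3-dipolar cycloaddition of a carbonyl oxide to an alkene.

Carbonyl oxide, atom by atom. It is a chain of three heavy atoms: C5, O3, O6. C5 is a methylene end, with two hydrogens and a double bond to O3. O3 is the central atom and has the formal positive charge. O6 is the terminal oxygen, singly bonded to O3, and has the formal negative charge. Nothing else is attached, so this molecule has a bare substituent-free end at both C5 and O6.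

The alkene is where the groups sit. Its double bond runs between C9 and C2. C9 has one hydrogen and an acetate group, attached through the single-bonded oxygen of the ester. C2 has two methyl groups and no hydrogen. So the two alkene carbons differ: one oxygen-bearing, one dimethyl-substituted.

Pairing of the ends, as drawn: the methylene end C5 goes to the dimethyl carbon C2, and the terminal oxygen O6 goes to the acetate-bearing carbon C9.

Product check. The drawn ring has five atoms, in the order C9, O6, O3, C5, C2, and two of them are adjacent oxygens. The oxygen-oxygen bond of the carbonyl oxide stays in the ring as a single bond. C9 now has two oxygen neighbours, O6 and the acetate oxygen, plus its hydrogen and C2, and it is drawn as a stereocentre. C2 has four carbon neighbours: C9, C5 and the two methyl carbons. C5 is a ring methylene between O3 and C2. The formal charges of the carbonyl oxide are gone in the product. The acetate group and the methyl groups come through with their own bonds as drawn.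

The saddle point of this step has the endo shape. Note to self: how far along the path between its two ends does it lie?

How far a bond has come means the share that it has made of its change in Wiberg bond order between the path's two ends; energies are electronic, at B3LYP-D3(BJ)/def2-SVP, in the gas phase, counted from the complex of the two partners. The step has a barrier of 4.9 kcal/mol and a reaction energy of -58.2 kcal/mol. The saddle point has C5-C2 at 2.33 Å (bond order 0.25) and O6-C9 at 2.49 Å (bond order 0.16). On the mean the two forming bonds have come 21% of their way at the saddle point; the 66 steps of its class computed alike show a median of 21%, eight of ten between 17% and 27%: this step lies inside that span. Up to a reaction energy of -52.5 kcal/mol, their median, these steps make up the more downhill half, with saddle points at a median of 20%; the other half at 25%: in this class the bonds have come less far at the saddle points of the more downhill steps; this step is of the more downhill half. Three classes, computed alike and ordered by their median reaction energies, each with that median and, behind it, the median of how far the bonds have come at its saddle points: this step's class, 66 steps: -52.5 kcal/mol, 21%; a six-electron ring closure of a dienylketene to a cyclohexa-2,4-dienone, 118 steps: -28.6 kcal/mol, 27%; a ring opening of an aziridine to an azomethine ylide, 51 steps: -1.2 kcal/mol, 58%. A next step of this step's class has 6 points to allow for around the class's median: eight of ten or more of its steps keep within that; less far the more downhill that next step is. At the more reliable ωB97M-V/def2-TZVP the median reaction energy for the ring opening of an aziridine to an azomethine ylide would be about +7 kcal/mol in place of -1.2 kcal/mol, so over half of the steps counted for it are uphill, not downhill.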